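How high is the barrier of the step `COC(=O)[C:5]1=[C:2](c2ccco2)[CH2:6][C:3](=[O:8])[CH2:7]1>>COC(=O)[C:5]([C:2](c1ccco1)=[CH2:6])=[CH2:7].[C-:3]#[O+:8]`, and how far does that number differ from one level of theory to another?

Two bonds break, C6-C3 and C7-C3. C6-C2 rises to a double bond, C5-C7 rises to a double bond, and C2-C5 drops to a single bond. C3-O8, the double bond of the ketone, ends as the triple bond of carbon monoxide. The ring of the reactant holds five atoms, C2, C3, C5, C6 and C7, with the ester group on C5 and the furan ring on C2. As drawn, from left to right, this step is a cheletropic loss of carbon monoxide from a cyclic ketone to a diene. The saddle point and the minima on both sides were optimised at B3LYP-D3(BJ)/def2-SVP, and every other level in this answer is a single point on those geometries. What barrier and what reaction energy does that level give? What do the other levels give, and what shift does each bring?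

Throughout, energies are given in electronic energy at B3LYP-D3(BJ)/def2-SVP in the gas phase, unless something else is named, and a barrier is counted from the reactant at its lowest located minimum. For the loss of carbon monoxide, the calculation finds a barrier of 59.4 kcal/mol in electronic energy above the reactant at its lowest located minimum at B3LYP-D3(BJ)/def2-SVP in the gas phase. The step as a whole carries a reaction energy of 37.7 kcal/mol in electronic energy between the separate, relaxed molecules of the two sides at B3LYP-D3(BJ)/def2-SVP in the gas phase.

Take the basis set next: the following level differs from the geometry's own level in its basis set alone. The single point there gives a barrier of 57.6 kcal/mol in electronic energy above the reactant at its lowest located minimum at B3LYP-D3(BJ)/6-31G(d)//B3LYP-D3(BJ)/def2-SVP in the gas phase. For the whole step it gives a reaction energy of 37.5 kcal/mol in electronic energy between the separate, relaxed molecules of the two sides at B3LYP-D3(BJ)/6-31G(d)//B3LYP-D3(BJ)/def2-SVP in the gas phase. As for the shift, in electronic energy in the gas phase, the change from B3LYP-D3(BJ)/def2-SVP to B3LYP-D3(BJ)/6-31G(d)//B3LYP-D3(BJ)/def2-SVP lowers the barrier, counted from the reactant at its lowest located minimum, by 1.9 kcal/mol.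

The next single point keeps that basis set, with the dispersion term removed. This single point yields a barrier of 59.5 kcal/mol in electronic energy above the reactant at its lowest located minimum at B3LYP/6-31G(d)//B3LYP-D3(BJ)/def2-SVP in the gas phase. The whole step then carries a reaction energy of 34.8 kcal/mol in electronic energy between the separate, relaxed molecules of the two sides at B3LYP/6-31G(d)//B3LYP-D3(BJ)/def2-SVP in the gas phase. Here, in electronic energy in the gas phase, the change from B3LYP-D3(BJ)/def2-SVP to B3LYP/6-31G(d)//B3LYP-D3(BJ)/def2-SVP moves the barrier, counted from the reactant at its lowest located minimum, by 0.1 kcal/mol, which counts as about the same.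

Back on the basis set of the geometry's own level, another functional enters. Its single point returns a barrier of 66.8 kcal/mol in electronic energy above the reactant at its lowest located minimum at PBE0-D3(BJ)/def2-SVP//B3LYP-D3(BJ)/def2-SVP in the gas phase. The step as a whole comes out with a reaction energy of 47.9 kcal/mol in electronic energy between the separate, relaxed molecules of the two sides at PBE0-D3(BJ)/def2-SVP//B3LYP-D3(BJ)/def2-SVP in the gas phase. For this pair of levels, in electronic energy in the gas phase, the change from B3LYP-D3(BJ)/def2-SVP to PBE0-D3(BJ)/def2-SVP//B3LYP-D3(BJ)/def2-SVP raises the barrier, counted from the reactant at its lowest located minimum, by 7.3 kcal/mol.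

The last two levels share one basis set and bring two further functionals. The first of them assigns the step a barrier of 56.7 kcal/mol in electronic energy above the reactant at its lowest located minimum at M06-2X/6-311+G(d,p)//B3LYP-D3(BJ)/def2-SVP in the gas phase. Its figure for the whole step is a reaction energy of 29.2 kcal/mol in electronic energy between the separate, relaxed molecules of the two sides at M06-2X/6-311+G(d,p)//B3LYP-D3(BJ)/def2-SVP in the gas phase. The shift reads as a clause of its own: in electronic energy in the gas phase, the change from B3LYP-D3(BJ)/def2-SVP to M06-2X/6-311+G(d,p)//B3LYP-D3(BJ)/def2-SVP lowers the barrier, counted from the reactant at its lowest located minimum, by 2.7 kcal/mol. The second of them assigns the step a barrier of 62.4 kcal/mol in electronic energy above the reactant at its lowest located minimum at ωB97X-D/6-311+G(d,p)//B3LYP-D3(BJ)/def2-SVP in the gas phase. Its figure for the whole step is a reaction energy of 34.1 kcal/mol in electronic energy between the separate, relaxed molecules of the two sides at ωB97X-D/6-311+G(d,p)//B3LYP-D3(BJ)/def2-SVP in the gas phase. Finally, in electronic energy in the gas phase, the change from B3LYP-D3(BJ)/def2-SVP to ωB97X-D/6-311+G(d,p)//B3LYP-D3(BJ)/def2-SVP raises the barrier, counted from the reactant at its lowest located minimum, by 2.9 kcal/mol.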